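For the reaction `[CH:2]#[N+:1][CH2-:3].CC(=O)O[CH:8]=[C:5](C)C>>CC(=O)O[C@@H:8]1[CH2:3][N:1]=[CH:2][C:5]1(C)C`, which bonds change, what barrier does the step have in each of two calculations on one set of geometries, and what allowance does that give for a next step of its class? The reacting carbons of the first molecule stand at the two ends of a three-atom chain with N1 at its centre. C2 bears one hydrogen and the triple bond to nitrogen, while C3 bears two hydrogens. The formal positive charge stands on N1 and the formal negative charge on C3. The second molecule has a double bond between C5 and C8. C5 bears two methyl groups, and C8 bears one hydrogen and an acetoxy group, attached through its ester oxygen. The step drawn here, read from left to right, is a 1,3-dipolar cycloaddition of a nitrile ylide to an alkene.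

Two bonds form. C2-C5 joins the one-hydrogen end of the ylide to the carbon with the two methyl groups. C3-C8 joins the methylene end of the ylide to the carbon with the acetoxy group. C5-C8 drops to a single bond. Every atom of both molecules ends up in the product, and the acetoxy group stays whole on C8.

The product has a new five-membered ring made of N1, C2, C5, C8 and C3, and it carries neither of the formal charges of the ylide. In this ring C5 is a quaternary carbon with its two methyl groups, and C8 is a stereocentre, drawn in one configuration, with its hydrogen and acetoxy group. C3 is a methylene group between N1 and C8, and C2 keeps its hydrogen and has a double bond to nitrogen.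

The geometries come from B3LYP-D3(BJ)/def2-SVP; the barriers, electronic energies in the gas phase, count from the separated molecules. At B3LYP/def2-SVP this step's barrier is 15.9 kcal/mol, at B3LYP-D3(BJ)/def2-SVP 8.0 kcal/mol: a move by -7.9 kcal/mol. The class's own record, 104 steps computed alike: a median move of -7.1 kcal/mol, eight of ten from -8.1 kcal/mol to -6.3 kcal/mol: this step lies inside that span. For a next step of this class computed alike: add the class's median to the barrier at B3LYP/def2-SVP and allow for 1.0 kcal/mol: in eight of ten or more of these steps the sum lay that near the barrier at B3LYP-D3(BJ)/def2-SVP. For this step the sum is 8.8 kcal/mol and the barrier at B3LYP-D3(BJ)/def2-SVP 8.0 kcal/mol: 0.8 kcal/mol apart, within the allowance; taken as it is, the barrier at B3LYP/def2-SVP misses that at B3LYP-D3(BJ)/def2-SVP by 7.9 kcal/mol; this step is itself among the 104 steps counted.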